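`CS[C:2]1=[CH:8][C@:11]2(Cl)[C:1](=O)[O:6][C@H:3]1[CH:7]=[CH:4]2`

Two bonds have to be broken in this step, C11-C1 and C3-O6, and the drawing marks none to be made. Read the step with the labels in view: `CS[C:2]1=[CH:8][C@:11]2(Cl)[C:1](=O)[O:6][C@H:3]1[CH:7]=[CH:4]2>>O=[C:1]=[O:6].CS[c:2]1[cH:3][cH:7][cH:4][c:11](Cl)[cH:8]1`.

As drawn, from left to right, this step is a retro-Diels-Alder loss of carbon dioxide from the bicyclic adduct of a 2-pyrone and an alkyne.

Now walk through the reactant with me, atom by atom. C2 carries the methylthio group and is joined by a double bond to C8. C8 is bonded to C11, which carries the chlorine. C11 is bonded to C4, C4 is joined by a double bond to C7, C7 is bonded to C3, and C3 is bonded to C2. That gives you a ring of six carbon atoms. A bridge links C11 and C3: the carbonyl carbon C1 sits on C11, the oxygen O6 sits on C3, and C1 and O6 are bonded to each other.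

Now read the right-hand side. Break C11-C1 and C3-O6, and C1 departs with O6 and its carbonyl oxygen as `O=C=O`. The ring carbons remain as the ring of `CS[c:2]1[cH:3][cH:7][cH:4][c:11](Cl)[cH:8]1`, with the methylthio group on C2 and the chlorine on C11. You will see that C8 stands between those two carbons, in the reactant and in the product alike.

To follow the path, you need two conventions. Energies are given in electronic energy at B3LYP-D3(BJ)/def2-SVP in the gas phase, unless something else is named, and a barrier is counted from the minimum at the reactant end of the path. Also, bond orders are Wiberg bond orders in the IAO basis.

Now take C11-C1 and C3-O6 on the climb: 24% into the stretch of the path in which the bonds change, the electronic energy at B3LYP-D3(BJ)/def2-SVP in the gas phase stands at 13.4 kcal/mol above the minimum at the reactant end of the path; C11-C1 is 1.73 Å long (bond order 0.71), C3-O6 is 1.78 Å long (0.64).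

Where does the transition state lie? The transition state lies at 36% of the stretch of the path in which the bonds change.

And what do C11-C1 and C3-O6 look like there? 36% into the stretch of the path in which the bonds change, the electronic energy at B3LYP-D3(BJ)/def2-SVP in the gas phase stands at 16.0 kcal/mol above the minimum at the reactant end of the path; C11-C1 is 1.83 Å long (bond order 0.57), C3-O6 is 1.88 Å long (0.47).

How high is that climb? The calculation gives a 16.0 kcal/mol barrier in electronic energy above the minimum at the reactant end of the path at B3LYP-D3(BJ)/def2-SVP in the gas phase. Beside it stands a 21.0 kcal/mol barrier in electronic energy above the minimum at the reactant end of the path at ωB97M-V/def2-TZVP//B3LYP-D3(BJ)/def2-SVP in the gas phase.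

How far have the bonds come at that saddle point? Judged by how far the bond changes have come at the transition state, 41% on average (under 40% early, over 60% late), the transition state is central; the per cent of the stretch says where it lies on the way, which is another measure.

Along the path the bonds change in one stage.

Now go on over the saddle and look again at C11-C1 and C3-O6: 78% into the stretch of the path in which the bonds change, the electronic energy at B3LYP-D3(BJ)/def2-SVP in the gas phase stands at 8.7 kcal/mol below the minimum at the reactant end of the path; C11-C1 is 2.22 Å long (bond order 0.15), C3-O6 is 2.17 Å long (0.08).

The point at 78% of that stretch is not the path's end: its energy stands 47.3 kcal/mol above the minimum at the product end of the path.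

The step as a whole carries a -56.0 kcal/mol reaction energy in electronic energy between the minima at the two ends of the path at B3LYP-D3(BJ)/def2-SVP in the gas phase.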